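How far apart do the barriers of the step `C[CH3:8].[H]/N=[C:6](/C)[NH2:4]>>[H]/N=[C:6](/C)[CH2:8]C.[NH3:4]` stand between two kinds of calculation on one set of geometries, and what allowance does that give for a next step of its kind? C6 in `[H]/N=[C:6](/C)[NH2:4]` carries a methyl group, an imine nitrogen joined by a double bond, and the amino nitrogen N4 with its two hydrogens; C8 in `C[CH3:8]` carries a methyl group and three hydrogens, one of them H8. This step is classed by the bonds that change in it: a carbon-carbon bond forms, a hydrogen-nitrogen bond forms, a carbon-hydrogen bond breaks and a carbon-nitrogen bond breaks; the other members are steps that start from two molecules, taken from a public data set and computed anew, that share this pattern. Membership goes by the changing bonds and by which of them share an atom, not by what else the molecules bear; the largest member has 10 non-hydrogen atoms. The two molecules are ethane and acetamidine, both neutral as drawn, and neither holds a ring. Of the two nitrogens on C6, the amino nitrogen N4 is the reacting one, and of the six hydrogens of ethane, H8 is the one that changes partner. Ethane gives up H8 from C8: C8-H8 breaks, and the new N4-H8 bond forms. Acetamidine gives up N4 from C6: C6-N4 breaks, and the new C6-C8 bond forms. All four changes belong to one step, and at the saddle point the reacting atoms C6, N4, H8 and C8 form a ring of four atoms. In the products, C6 bears an ethyl group through C8 in place of N4, and N4 now bears three hydrogens, as ammonia. Counted from the separated molecules: electronic energies, gas phase, geometries from B3LYP-D3(BJ)/def2-SVP throughout. At B3LYP-D3(BJ)/def2-SVP this step's barrier is 82.9 kcal/mol, at ωB97M-V/def2-TZVP 87.5 kcal/mol: a move by +4.6 kcal/mol. Among the 130 steps of its class computed alike the median move is +4.6 kcal/mol; between +3.1 kcal/mol and +6.4 kcal/mol lie eight of ten: this step lies inside that span. The barrier at ωB97M-V/def2-TZVP of a next step computed alike is estimated by its barrier at B3LYP-D3(BJ)/def2-SVP with the class's median added, give or take 1.8 kcal/mol: in the class itself that held for eight of ten or more of the steps. If nothing is added, this step's barrier at B3LYP-D3(BJ)/def2-SVP is 4.6 kcal/mol off the one at ωB97M-V/def2-TZVP; once the median is added the distance is 0.0 kcal/mol (the sum: 87.5 kcal/mol): within the allowance. This step is one of the 130 steps counted.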